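As drawn, the substituents in this case sit on the two inner carbons of the diene and on the carbonyl carbon of the aldehyde. In the diene `C[C:3](=[CH2:1])[C:5](F)=[CH2:2]`, C3 carries a methyl group and C5 a fluorine atom. These two atoms are joined by a single bond, and each holds a double bond to a methylene end: C3 to C1, and C5 to C2. The termini C1 and C2 carry hydrogen alone. The partner is acetaldehyde, `C[CH:8]=[O:9]`, in which C8 bears a methyl group and a hydrogen and is double-bonded to O9, and O9 carries no substituent.

The whole change is written `C[C:3](=[CH2:1])[C:5](F)=[CH2:2].C[CH:8]=[O:9]>>C[C:3]1=[C:5](F)[CH2:2][O:9][C@H:8](C)[CH2:1]1`. C1-C8 forms, and C2-O9 forms. C1-C3 drops to a single bond, C5-C2 drops to a single bond, C8-O9 drops to a single bond, and C3-C5 rises to a double bond. The drawn pairing is therefore a specific one: the methylene end beside the methyl-bearing carbon goes to the substituted carbon of the aldehyde, and the methylene end beside the fluorine-bearing carbon goes to its oxygen. At the transition state, taken along the endo approach, the reacting atoms form a ring of six atoms.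

The product `C[C:3]1=[C:5](F)[CH2:2][O:9][C@H:8](C)[CH2:1]1` contains a six-membered ring of five carbons and one oxygen, which reads O9, C2, C5, C3, C1, C8 going round. The methyl group on C3 and the fluorine atom on C5 now stand at the two ends of the ring double bond. C2 is a ring methylene between C5 and the ring oxygen, and C1 is a ring methylene between C3 and C8. C8 keeps its methyl group and its hydrogen, lies between O9 and C1, and is drawn as a stereocentre of one defined configuration.

For this reaction's class there is a card, counted over 34 reactions that we computed ourselves; as drawn, each is a hetero-Diels-Alder reaction of a diene with a heterodienophile, and each has a path that joins its two ends; all of them are computed here along the path that takes the endo approach, form pairings other than those of a cyclopentadiene, a furan, butadiene, a 1-substituted open-chain diene or a 2-substituted open-chain diene with an aliphatic aldehyde, and have 7 to 9 non-hydrogen atoms in all. The level is ωB97M-V/def2-TZVP//B3LYP-D3(BJ)/def2-SVP in the gas phase, the energies are electronic, and a barrier counts from the separated molecules. The card's median barrier is 13.6 kcal/mol, and eight of ten of its barriers lie between 11.8 kcal/mol and 19.4 kcal/mol. With each member left out in turn, the median of the others misses its barrier by 2.8 kcal/mol on the mean and comes within two kcal/mol for 59% of them. Left out in its turn, this reaction is given 13.5 kcal/mol. The calculation gives a barrier of 28.9 kcal/mol. Against the card's middle eight tenths this barrier lies over the span's upper end. The estimate missed by 15.4 kcal/mol, too low; that is larger than the card's mean error of 2.8 kcal/mol. At the saddle point, C1-C8 measures 1.66 Å to 1.97 Å in eight of ten of the card's reactions, 1.93 Å by the card's estimate and 1.99 Å in the calculation; C2-O9 measures 2.06 Å to 2.64 Å in eight of ten of the card's reactions, 2.57 Å by the card's estimate and 2.06 Å in the calculation. Judged by how far the bond changes have come, the transition state is central.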